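Which bonds have to change in `[CH2:5]=[CH:7][CH2:8][O:9][C:3]#[N:1]>>[CH2:5]([CH:7]=[CH2:8])[N:1]=[C:3]=[O:9]`, and how high is the barrier of this step?

N1-C5 has to form and O9-C8 has to break. The step drawn here, read from left to right, is a [3,3]-sigmatropic rearrangement of an allylic cyanate or thiocyanate to an isocyanate or isothiocyanate.

Let us go through the reactant slowly. The reactant `[CH2:5]=[CH:7][CH2:8][O:9][C:3]#[N:1]` is allyl cyanate, an open chain of six heavy atoms. Start at the alkene end: C5 is a terminal methylene carbon with a double bond to C7, and C7 carries one hydrogen. C7 is joined by a single bond to C8, a methylene carbon that carries O9. O9 is the bridge of the chain, with one single bond to C8 and another to C3, and C3 has a triple bond to N1. The two ends of the chain are C5 and N1, and these are the atoms that the new bond joins. Beyond hydrogen, the reacting atoms carry nothing: C5 and C8 bear two hydrogens each, C7 bears one, and N1, C3 and O9 bear none.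

Four bonds also change order. The triple bond N1-C3 becomes a double bond, C3-O9 rises to a double bond, C7-C5 drops to a single bond, and C8-C7 rises to a double bond. At the saddle point the six reacting atoms N1, C3, O9, C8, C7 and C5 form a ring.

The product `[CH2:8]=[CH:7][CH2:5][N:1]=[C:3]=[O:9]` is allyl isocyanate, again an open chain: N1 now bears C5, O9 is a terminal oxygen on C3, and C8 is the new methylene end.

Geometries from B3LYP-D3(BJ)/def2-SVP; on them electronic energies in the gas phase, barriers from the reactant at its lowest located minimum. From B3LYP/def2-SVP to B3LYP-D3(BJ)/def2-SVP this step's barrier goes from 17.4 kcal/mol to 15.6 kcal/mol: by -1.8 kcal/mol. Eight of ten of the 165 steps of its class computed alike show a move between -2.7 kcal/mol and -0.8 kcal/mol, with a median of -1.8 kcal/mol: this step lies inside that span. In eight of ten or more of these steps the class's median, added to the barrier at B3LYP/def2-SVP, gave the barrier at B3LYP-D3(BJ)/def2-SVP to within 1.0 kcal/mol: on a next step of the class computed alike allow for that much. Tried on this step: 15.6 kcal/mol expected, 15.6 kcal/mol found at B3LYP-D3(BJ)/def2-SVP: off by 0.0 kcal/mol, inside the allowance.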